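Student: When somebody quotes the barrier for this cycloaddition, what number do they mean?

Tutor: Let us begin with the molecules. The furan `CC(=O)N[c:9]1[cH:3][cH:5][cH:1]o1` carries an acetamido group on C9, the ring carbon next to the ring oxygen. On the other side of that oxygen stands C1, which bears only a hydrogen, and C5 and C3 complete the carbon chain of the ring. The partner `C[N:7]=[O:4]` is a nitrogen-oxygen double bond, N7-O4, with a methyl group on N7. In the product `CC(=O)N[C@:9]12[CH:3]=[CH:5][C@H:1]([O:4][N:7]1C)O2` two new bonds are drawn. C9-N7 forms at the carbon with the amide nitrogen, and C1-O4 forms at the unsubstituted carbon. C3-C5 rises to a double bond, while C9-C3, C5-C1 and N7-O4 each drop to a single bond. The reacting atoms close a ring of six at the transition state, which is endo.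

How high is that saddle point, and above what? A convention comes in here: the level is ωB97M-V/def2-TZVP//B3LYP-D3(BJ)/def2-SVP in the gas phase and the energies are given in electronic energy, unless something else is named; a barrier is counted from the separated molecules. On that footing the calculation gives a barrier in electronic energy above the separated molecules at ωB97M-V/def2-TZVP//B3LYP-D3(BJ)/def2-SVP in the gas phase that comes to 14.7 kcal/mol.

What happens if the count starts where the two molecules already lie against each other? The same saddle point then has a barrier in electronic energy above the complex of the two partners at ωB97M-V/def2-TZVP//B3LYP-D3(BJ)/def2-SVP in the gas phase that comes to 20.2 kcal/mol. How far apart do the two zeros lie at the level of the geometry itself? There, counted from the complex of the two partners the barrier in electronic energy at B3LYP-D3(BJ)/def2-SVP in the gas phase is 7.9 kcal/mol higher than counted from the separated molecules. One caution: in a basis of this size each partner borrows the other's basis functions once the two are close, which lowers the complex and the transition state by a few kcal/mol against the separated molecules (basis-set superposition).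

The second thing to vary is the level, on unchanged geometries. What does each one return? Side by side, with the saddle point and the minima on both sides kept as optimised at B3LYP-D3(BJ)/def2-SVP, the barrier in electronic energy above the separated molecules in the gas phase comes to 10.7 kcal/mol at B3LYP-D3(BJ)/def2-SVP, 14.7 kcal/mol at M06-2X/6-311+G(d,p), 16.2 kcal/mol at M06-2X/def2-TZVP and 14.7 kcal/mol at ωB97M-V/def2-TZVP. Set against the geometry's own level, going from B3LYP-D3(BJ)/def2-SVP to M06-2X/6-311+G(d,p)//B3LYP-D3(BJ)/def2-SVP, in electronic energy in the gas phase, raises the barrier, counted from the separated molecules, by 3.9 kcal/mol. With the other basis set, going from B3LYP-D3(BJ)/def2-SVP to M06-2X/def2-TZVP//B3LYP-D3(BJ)/def2-SVP, in electronic energy in the gas phase, raises the barrier, counted from the separated molecules, by 5.5 kcal/mol.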